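`C[C:2]1=[CH:3][C@H:7](Oc2ccccc2)[O:4]1`

O4-C7 has to break, and it is the one bond in this step that is lost outright. O4-C2 rises to a double bond, C3-C7 rises to a double bond, and C2-C3 drops to a single bond. No new pair of atoms gets joined: the other three changes are changes of order between atoms already bonded.

The reactant is `C[C:2]1=[CH:3][C@H:7](Oc2ccccc2)[O:4]1`. Its core is a four-membered ring of three carbons and one oxygen, with one double bond in the ring. Reading round it by the labels: C2 is double-bonded to C3, C3 is singly bonded to C7, C7 is singly bonded to O4, and O4 is singly bonded to C2. C2 carries a methyl group and no hydrogen. C3 carries one hydrogen. C7 carries one hydrogen and a phenoxy group, so two oxygens sit on C7: O4 and the phenoxy oxygen. C7 is the one stereocentre of the reactant, drawn as a single enantiomer.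

The product is `C[C:2](/[CH:3]=[CH:7]/Oc1ccccc1)=[O:4]`, an open chain. Read along it: methyl group, C2, C3, C7, phenoxy oxygen, phenyl ring. O4 is now bonded to C2 alone, as a ketone oxygen, and the methyl group stays on C2, so this end is a methyl ketone. C3 keeps its hydrogen and stands next to the ketone carbon. The phenoxy group stays on C7, which keeps its hydrogen too, so the other end of the alkene is an enol ether. C7 is a stereocentre no longer; the drawn product has C2 and the phenoxy oxygen trans across the alkene. The phenyl ring has no bond on the list of changes.

A card of this reaction's class is counted over 54 reactions that we have computed ourselves, each with a path that joins its two ends; each is, as drawn, a four-electron ring opening of a 2H-oxete; all of them are computed here along the path that forms the new stereogenic double bond in the (E) form, start from a 2H-oxete with two groups, one of them a methyl group, and have 10 to 16 non-hydrogen atoms in all. Energies are electronic energies at ωB97M-V/def2-TZVP//B3LYP-D3(BJ)/def2-SVP in the gas phase; a barrier counts from the minimum at the reactant end of the path. From 18.9 kcal/mol to 26.8 kcal/mol run the middle eight tenths of the card's barriers; the median of all is 24.9 kcal/mol. With each member left out in turn, the median of the others misses its barrier by 2.8 kcal/mol on the mean and comes within two kcal/mol for 56% of them. Made without this reaction, the estimate is 24.9 kcal/mol. Computed for this reaction itself, the barrier is 16.1 kcal/mol. Among the card's barriers this one lies under the lower end of the span that holds eight of ten. The estimate missed by 8.8 kcal/mol, too high; that is larger than the card's mean error of 2.8 kcal/mol. At the saddle point, for O4-C7 the card's middle eight tenths run from 1.96 Å to 2.07 Å, the card's estimate is 1.98 Å, the calculated length 1.98 Å. As judged by how far its bonds have changed, the saddle point is central.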